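`Fc1cc[c:9](=[O:3])[nH:1]c1.[OH2:6]`

When one water molecule relays a proton from N1 to O3 of the fluorinated ring, which bonds change, where does the transition state lie and how high is the barrier?

Answer: the reaction as drawn is `Fc1cc[c:9](=[O:3])[nH:1]c1.[OH2:6]>>Fc1cc[c:9]([OH:3])[n:1]c1.[OH2:6]`. At the reactant end stand two molecules, `[O:3]=[c:9]1ccc(F)c[nH:1]1` and `[OH2:6]`. The ring has six atoms, one of them N1, which bears H1 and is joined to C9. Another ring carbon carries the fluorine atom. C9 carries O3, drawn with a double bond, and so C9 links N1 to O3. The water oxygen O6 carries H6. As drawn, from left to right, this step is a tautomerisation by a 1,3-proton shift over one relay molecule.

Reading the two sides against each other, H1-O6 and O3-H6 form; H1-N1 and O6-H6 break. C9-O3 drops to a single bond. O3 ends with the former H6 on it, N1 ends with no hydrogen, and O6 holds the former H1 in place of H6. The relay molecule comes out as water again. Two hydrogens move, H1 and H6, and each trades one partner for another.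

The drawing leaves the energies open, and the calculation supplies them. What follows is electronic energy at B3LYP-D3(BJ)/ma-def2-SVP (with p functions on hydrogen) in a conductor-like polarizable continuum model of water, with each barrier counted from the complex of the two partners, wherever nothing else is named; the geometries were optimised in that medium too. The bond orders are of Wiberg's kind, in the IAO basis. The path has a single stage.

The atoms to watch are H1 and H6, each with its old partner and its new one. In the calculation, 25% into the stretch of the path in which the bonds change, the electronic energy at B3LYP-D3(BJ)/ma-def2-SVP (with p functions on hydrogen) in a conductor-like polarizable continuum model of water stands at 4.2 kcal/mol above the complex of the two partners; H1-O6 is 1.62 Å long (bond order 0.14), O3-H6 is 1.55 Å long (0.18), H1-N1 is 1.04 Å long (0.74), O6-H6 is 1.01 Å long (0.69).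

Where does the transition state lie? The transition state comes at 52% of the stretch of the path in which the bonds change. Judged by how far the bond changes have come at the transition state, 52% on average (under 40% early, over 60% late), the transition state is central; the per cent of the stretch says where it lies on the way, which is another measure.

How high is the barrier there? The computed climb comes out as a 14.9 kcal/mol barrier in electronic energy above the complex of the two partners at B3LYP-D3(BJ)/ma-def2-SVP (with p functions on hydrogen) in a conductor-like polarizable continuum model of water. Right beside it stands a 15.8 kcal/mol barrier in electronic energy above the complex of the two partners at ωB97M-V/def2-TZVP//B3LYP-D3(BJ)/ma-def2-SVP (with p functions on hydrogen) in a conductor-like polarizable continuum model of water.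

Do the bonds change together or one after the other? Along the path O3-H6 and O6-H6 change together. O3-H6 has made half of its change by 48% of the stretch of the path in which the bonds change, and O6-H6 has made half of its change by 49% of that stretch. For H1, H1-O6 has made half of its change by 54% of that stretch, and H1-N1 has made half of its change by 55% of that stretch.

Which of the two new bonds has come further at the transition state? O3-H6 is further along than H1-O6 at the transition state.

H6 and H1 are the atoms to read again at the saddle point. Along the computed path, 52% into the stretch of the path in which the bonds change, the electronic energy at B3LYP-D3(BJ)/ma-def2-SVP (with p functions on hydrogen) in a conductor-like polarizable continuum model of water stands at 14.9 kcal/mol above the complex of the two partners; H1-O6 is 1.29 Å long (bond order 0.37), O3-H6 is 1.15 Å long (0.50), H1-N1 is 1.22 Å long (0.52), O6-H6 is 1.30 Å long (0.38). At 52% of that stretch the path is not yet at its end: the energy there lies 11.4 kcal/mol above the minimum at the product end of the path. The calculation gives a 3.5 kcal/mol reaction energy in electronic energy between the minima at the two ends of the path at B3LYP-D3(BJ)/ma-def2-SVP (with p functions on hydrogen) in a conductor-like polarizable continuum model of water.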